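`COC(=O)[C:9](C)=[N+:3]=[N-:7].c1cc(C[C:4]#[CH:8])co1`

The ring in which the bonds change holds five atoms at the saddle point, C9, N3, N7, C4 and C8, in the reaction `COC(=O)[C:9](C)=[N+:3]=[N-:7].c1cc(C[C:4]#[CH:8])co1>>COC(=O)[C@@:9]1(C)[N:3]=[N:7][C:4](Cc2ccoc2)=[CH:8]1`. As drawn, from left to right, this step is a 1,3-dipolar cycloaddition of a diazo compound to an alkyne. In the diazo compound, C9 carries the ester group and a methyl group and is double-bonded to N3, and N7 is the terminal nitrogen. In the alkyne, C4 carries the methylene link to the furan ring, and C8 carries the hydrogen. Two bonds form, C9-C8 and N7-C4. C9-N3 drops to a single bond. C8-C4, a triple bond in the alkyne, stands as a double bond in the product. The saddle point and the minima on both sides were optimised at B3LYP-D3(BJ)/def2-SVP in the gas phase; every further level is a single point on those structures. How high is the barrier at that level, what does each further level give for this same saddle point, and how far does each value stand from the first?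

Unless the sentence names something else, read every energy as electronic energy at B3LYP-D3(BJ)/def2-SVP in the gas phase and every barrier as measured from the separated molecules. The climb to the saddle point comes out as a 13.1 kcal/mol barrier above the separated molecules, in electronic energy at B3LYP-D3(BJ)/def2-SVP in the gas phase. Three further levels carry the name of the geometry's own functional. The first of them gives a 22.1 kcal/mol barrier above the separated molecules, in electronic energy at B3LYP/def2-SVP//B3LYP-D3(BJ)/def2-SVP in the gas phase. The second gives a 20.9 kcal/mol barrier above the separated molecules, in electronic energy at B3LYP/6-31G(d)//B3LYP-D3(BJ)/def2-SVP in the gas phase. The third yields an 11.8 kcal/mol barrier above the separated molecules, in electronic energy at B3LYP-D3(BJ)/6-31G(d)//B3LYP-D3(BJ)/def2-SVP in the gas phase. Two further functionals close the series. The calculation with one of them gives a 12.5 kcal/mol barrier above the separated molecules, in electronic energy at PBE0-D3(BJ)/def2-SVP//B3LYP-D3(BJ)/def2-SVP in the gas phase. The calculation with the other gives a 16.6 kcal/mol barrier above the separated molecules, in electronic energy at ωB97X-D/def2-SVP//B3LYP-D3(BJ)/def2-SVP in the gas phase.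

Now the reaction energies, in the same order of levels. The series opens with a reaction energy of -47.7 kcal/mol between the separate, relaxed molecules of the two sides, in electronic energy at B3LYP-D3(BJ)/def2-SVP in the gas phase. Next comes a reaction energy of -40.2 kcal/mol between the separate, relaxed molecules of the two sides, in electronic energy at B3LYP/def2-SVP//B3LYP-D3(BJ)/def2-SVP in the gas phase. The series continues with a reaction energy of -43.5 kcal/mol between the separate, relaxed molecules of the two sides, in electronic energy at B3LYP/6-31G(d)//B3LYP-D3(BJ)/def2-SVP in the gas phase. The third single point yields a reaction energy of -50.9 kcal/mol between the separate, relaxed molecules of the two sides, in electronic energy at B3LYP-D3(BJ)/6-31G(d)//B3LYP-D3(BJ)/def2-SVP in the gas phase. The two further functionals give a reaction energy of -55.8 kcal/mol between the separate, relaxed molecules of the two sides, in electronic energy at PBE0-D3(BJ)/def2-SVP//B3LYP-D3(BJ)/def2-SVP in the gas phase and a reaction energy of -53.7 kcal/mol between the separate, relaxed molecules of the two sides, in electronic energy at ωB97X-D/def2-SVP//B3LYP-D3(BJ)/def2-SVP in the gas phase.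

How far does each barrier stand from the value at the geometry's own level? For the dispersion term, at B3LYP-D3(BJ)/def2-SVP, in electronic energy, the D3(BJ) dispersion term lowers the barrier, counted from the separated molecules, by 9.0 kcal/mol. Next in the series, set against B3LYP-D3(BJ)/def2-SVP, B3LYP/6-31G(d)//B3LYP-D3(BJ)/def2-SVP raises the barrier, counted from the separated molecules, by 7.8 kcal/mol; both barriers are in electronic energy in the gas phase. In the third place, set against B3LYP-D3(BJ)/def2-SVP, B3LYP-D3(BJ)/6-31G(d)//B3LYP-D3(BJ)/def2-SVP lowers the barrier, counted from the separated molecules, by 1.3 kcal/mol; both barriers are in electronic energy in the gas phase. For the first of the two further functionals, set against B3LYP-D3(BJ)/def2-SVP, PBE0-D3(BJ)/def2-SVP//B3LYP-D3(BJ)/def2-SVP moves the barrier, counted from the separated molecules, by 0.6 kcal/mol: the two values count as about the same; both barriers are in electronic energy in the gas phase. For the second, set against B3LYP-D3(BJ)/def2-SVP, ωB97X-D/def2-SVP//B3LYP-D3(BJ)/def2-SVP raises the barrier, counted from the separated molecules, by 3.5 kcal/mol; both barriers are in electronic energy in the gas phase.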